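The step `Cl[C:4]1=[CH:3]C[CH:8]=[CH:5]1.CC[C:6](C)=[S:7]>>CC[C@:6]1(C)[C@@H:3]2C[C@@H:8]([CH:5]=[C:4]2Cl)[S:7]1` starts from a five-membered carbon ring in which a chlorine atom sits on C4 and a methylene group links C3 to C8. C3, C5 and C8 each carry one hydrogen, and C3 stands next to the chlorine-bearing C4. The other molecule has C6 doubly bonded to S7, and C6 bears a methyl and an ethyl group. The step drawn here, read from left to right, is a hetero-Diels-Alder reaction of a diene with a thiocarbonyl compound. Partner A is `Cl[C:4]1=[CH:3]C[CH:8]=[CH:5]1`, which bears C3, C4, C5 and C8, and partner B is `CC[C:6](C)=[S:7]`, which bears C6 and S7. Two bonds form: C3-C6 and C8-S7. C3-C4, C5-C8 and C6-S7 each drop to a single bond, and C4-C5 rises to a double bond. The reacting atoms form a ring of six atoms at the transition state, which is exo, with ethyl as the reference group.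

Several things stay open at this stage. How long are the new bonds at the saddle point? How far has each come, and where does the saddle point lie between reactant and product? Which partner gives up electrons? What does it cost to bend each partner into shape, how high is the barrier, and where does the step end?

The optimised saddle point has lengths of 2.24 Å for C3-C6 and 2.56 Å for C8-S7 at the transition state. For comparison, the calculation has C3-C6 measuring 1.58 Å at the product end of the path and C8-S7 measuring 1.88 Å. Charges are IAO charges and bond orders are Wiberg bond orders in the IAO basis, at B3LYP-D3(BJ)/def2-SVP. In these terms, C3-C6 stands at 39% of its change in bond order at the transition state, and C8-S7 stands at 33% of its change in bond order. The two forming bonds have made 36% of their change in bond order on average, and this is an early transition state. The path has a single stage. Inside the ring of partner A, the saddle point shows a bond order of 1.33 for C4-C5 at the transition state, a bond order of 1.41 for C3-C4 and a bond order of 1.50 for C5-C8. Partner B shows a bond order of 1.44 for C6-S7.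

On the question of electrons, partner A has given up 0.15 e of charge at the transition state, and partner B has taken up 0.15 e of charge at the transition state. The frontier orbitals speak to the same question: the gap from the HOMO of partner B to the LUMO of partner A at B3LYP-D3(BJ)/def2-SVP, 4.9 eV, is larger than the gap from the HOMO of partner A to the LUMO of partner B at B3LYP-D3(BJ)/def2-SVP, 4.3 eV.

For the energies, here the level is M06-2X/def2-TZVP//B3LYP-D3(BJ)/def2-SVP in the gas phase, energies are told in electronic energy and a barrier is measured from the separated molecules, save where something else is named. The climb comes out as a barrier of 8.8 kcal/mol in electronic energy above the separated molecules at M06-2X/def2-TZVP//B3LYP-D3(BJ)/def2-SVP in the gas phase. The bending costs appear in one balance: the 12.9 kcal/mol of electronic energy to distort partner A, the 9.4 kcal/mol of electronic energy to distort partner B and the electronic interaction energy of -19.5 kcal/mol between them add up to the barrier of 2.8 kcal/mol in electronic energy above the separated molecules at B3LYP-D3(BJ)/def2-SVP in the gas phase. The step ends with a reaction energy of -26.7 kcal/mol in electronic energy between the separate, relaxed molecules of the two sides at M06-2X/def2-TZVP//B3LYP-D3(BJ)/def2-SVP in the gas phase.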